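Student: How far does the barrier of this step differ from one level of theory to another?

Tutor: Begin with the ring of atoms in which the bonds change, and read it off the reaction as drawn: `C=C/[CH:5]=[N+:8](/C)[O-:7].FC(F)[C:4]1=[CH:3]CCC1>>C=C[C@@H:5]1[N:8](C)[O:7][C@@:4]2(C(F)F)CCC[C@@H:3]12`. At the saddle point the reacting atoms form a ring of five atoms: C5, N8 and O7 from the nitrone, C3 and C4 from the alkene. Look at the drawing atom by atom. C5 is doubly bonded to N8 and bears a vinyl group. N8 carries a methyl group and the positive charge, and O7, bonded to N8, carries the negative charge. In the alkene, C3 and C4 are the double bond of a carbon ring of five atoms, and C4 bears the difluoromethyl group. Two bonds form, C5-C3 and O7-C4. C5-N8 drops to a single bond, and C3-C4 drops to a single bond.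

As drawn, from left to right, this step is a 1,3-dipolar cycloaddition of a nitrone to an alkene.

The ring that holds the reacting double bond sits under the dipole's middle atom, and the group on that ring's reacting carbon points away from that atom.

Now to your question. The saddle point and the minima on both sides were optimised once, at B3LYP-D3(BJ)/def2-SVP, and that is the geometry's own level. Every other level is a single point on those geometries: the atoms stay where they are, and only the energy is taken anew. That leaves two things open. Which way does the barrier shift at each of the other levels, and by how much? And how high is the barrier at each level?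

One convention comes before any number: unless the sentence names something else, read every energy as electronic energy at B3LYP-D3(BJ)/def2-SVP in the gas phase and every barrier as measured from the separated molecules.

Go through the four other levels one at a time. For the first single point, set against B3LYP-D3(BJ)/def2-SVP, B3LYP/6-31G(d)//B3LYP-D3(BJ)/def2-SVP raises the barrier, counted from the separated molecules, by 10.8 kcal/mol; both barriers are in electronic energy in the gas phase. For the second, set against B3LYP-D3(BJ)/def2-SVP, B3LYP-D3(BJ)/def2-TZVP//B3LYP-D3(BJ)/def2-SVP raises the barrier, counted from the separated molecules, by 7.8 kcal/mol; both barriers are in electronic energy in the gas phase. In the third, set against B3LYP-D3(BJ)/def2-SVP, M06-2X/def2-TZVP//B3LYP-D3(BJ)/def2-SVP raises the barrier, counted from the separated molecules, by 8.0 kcal/mol; both barriers are in electronic energy in the gas phase. And in the fourth, set against B3LYP-D3(BJ)/def2-SVP, PBE0-D3(BJ)/def2-TZVP//B3LYP-D3(BJ)/def2-SVP raises the barrier, counted from the separated molecules, by 5.8 kcal/mol; both barriers are in electronic energy in the gas phase.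

With the shifts in hand, turn to the barriers themselves, in the same sequence, starting at the geometry's own level. In the calculation, the barrier in electronic energy above the separated molecules in the gas phase, always with the saddle point and the minima on both sides as optimised at B3LYP-D3(BJ)/def2-SVP, comes to 11.4 kcal/mol at B3LYP-D3(BJ)/def2-SVP, 22.2 kcal/mol at B3LYP/6-31G(d), 19.2 kcal/mol at B3LYP-D3(BJ)/def2-TZVP, 19.4 kcal/mol at M06-2X/def2-TZVP and 17.2 kcal/mol at PBE0-D3(BJ)/def2-TZVP.

One more question belongs here: how much energy separates the two sides of the reaction? The calculation assigns the step a reaction energy of -29.0 kcal/mol between the separate, relaxed molecules of the two sides, in electronic energy at B3LYP-D3(BJ)/def2-SVP in the gas phase. Beside it stands a reaction energy of -20.9 kcal/mol between the separate, relaxed molecules of the two sides, in electronic energy at B3LYP/6-31G(d)//B3LYP-D3(BJ)/def2-SVP in the gas phase. Then comes a reaction energy of -20.3 kcal/mol between the separate, relaxed molecules of the two sides, in electronic energy at B3LYP-D3(BJ)/def2-TZVP//B3LYP-D3(BJ)/def2-SVP in the gas phase. Next in line is a reaction energy of -32.1 kcal/mol between the separate, relaxed molecules of the two sides, in electronic energy at M06-2X/def2-TZVP//B3LYP-D3(BJ)/def2-SVP in the gas phase. The last entry is a reaction energy of -29.1 kcal/mol between the separate, relaxed molecules of the two sides, in electronic energy at PBE0-D3(BJ)/def2-TZVP//B3LYP-D3(BJ)/def2-SVP in the gas phase.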